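A: Take the two reactants as drawn. The substrate `C1C[C@@]([C@H]2CCC(=C)[C@H]([C@@]2(C1)C)CC[C@@H](C)C[CH:8]=[O:5])(C)C(=O)O` carries an aldehyde on its chain: C8 is double-bonded to O5, and a methylene stands next to C8. The propanal proline enamine `[C:11]([OH:9])(=O)[C@@H]1CCC[N:6]1/[CH:2]=[CH:7]\C` has C7 double-bonded to C2, with a methyl group on C7 and the ring nitrogen N6 on C2.

B: And the acid?

A: A carboxylic acid sits on the ring carbon next to N6 in the five-membered ring: C11 bears O9, and O9 bears H9.

B: What does the other side look like?

A: The product is `C(O)([C@]1([C@H]2CCC(=C)[C@@H](CC[C@@H](C)C[C@@H:8]([OH:5])[C@H:7](/[CH:2]=[N+:6]3/[C@@H](CCC3)[C:11]([O-:9])=O)C)[C@]2(C)CCC1)C)=O`. In it C8 bears a hydroxyl group made of O5 and the former H9, and C8 is bonded to C7. N6 carries a positive charge and is double-bonded to C2, while O9 carries a negative charge on the carboxylate. So C8-C7 forms, O5-H9 forms and H9-O9 breaks; C2-C7 turns into a single bond, N6-C2 becomes double and C8-O5 turns into a single bond. The drawing shows an addition of a proline enamine to an aldehyde.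

B: What would one expect from these structures?

A: The forecaster reasoned that the acid would act as an internal general acid. It expected the proton to follow the growing charge on O5 closely. The forecaster judged charge separation to be the electronic cost of the step. It thought that enamine donation would offset part of that cost.

B: Would the proton stand nearer O9 or O5?

A: The forecaster reasoned that an aldehyde oxygen would be a much weaker base than a carboxylate until the carbon-carbon bond had largely formed. It expected H9 to be stretched from O9 and closer to O9 than to O5.

B: Now the saddle point: how long are those three bonds?

A: The optimised structure shows C8-C7 of length 1.92 Å and O5-H9 at 1.34 Å and H9-O9 at 1.10 Å at the saddle. The forecast of 1.30 Å for O5-H9 lay 0.04 Å too short. The forecast of 1.14 Å for H9-O9 was 0.04 Å too long. Wiberg bond orders were computed with GFN2-xTB.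

B: What do they give for the two forming bonds?

A: The saddle point has C8-C7 with a bond order of 0.47 in the transition structure and O5-H9 with a bond order of 0.28. The acid group shows H9-O9 with a bond order of 0.54 and O9-C11 with a bond order of 1.27.

B: And the enamine unit and the aldehyde group?

A: There the structure shows C2-C7 with a bond order of 1.32 and N6-C2 with a bond order of 1.45, beside C8-O5 with a bond order of 1.36.

B: How large is the barrier?

A: Both energies and geometries were obtained with OrbMol v2, a neural network potential. Energies are gas-phase free energy (298 K and 1 atm, low modes after Grimme), counted from the partners' complex, where nothing else is named. The step needs an 18.9 kcal/mol barrier. The blind guess of 14.0 kcal/mol for the barrier lay 4.9 kcal/mol too low. The barrier is that of a single initial conformer.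

B: And the balance of the step as drawn?

A: For that the computation gives a reaction energy of 8.6 kcal/mol, from one end of the path to the other. The potential was trained to match ωB97M-V/def2-TZVPD. The energy of the saddle point was lowered by three tenths of a kcal/mol, a correction fitted to DFT on similar steps.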